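Notes to self on this one. Reaction as drawn: `O([C@H]1CC[C@@H]2[C@H](C1)[N:4](C)CC2)Cc1ccccc1.C[CH2:6][Br:1]>>C[N@+:4]1([CH2:6]C)CC[C@@H]2CC[C@H](OCc3ccccc3)C[C@@H]21.[Br-:1]`.

Groups around the reacting atoms: N4 carries a methyl group, a ring methylene and a ring methine, and it bears no hydrogen. The amine's ring has five atoms and shares a bond with a six-membered carbocycle, and that carbocycle holds the benzyloxy group. On the other partner, C6 is a methylene bearing a methyl group and Br1.

In kind, the step is a substitution of halide by a tertiary amine.

Reading the two sides against each other: N4-C6 forms and C6-Br1 breaks. In the product, N4 holds four carbons and a positive formal charge, and the other product is bromide.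

Things to pin down: how long are these two bonds at the transition state? How far has each one changed there? Which partner gives electrons? How high is the barrier?

Lengths, then. Bromoethane has a C6-Br1 length of 1.96 Å at the path's start. The two bonds in question come out at 2.04 Å for N4-C6 and 2.49 Å for C6-Br1 at the saddle point. For the new bond, the computed structure has N4-C6 of length 1.51 Å at the path's end.

On how far each bond has changed, charges and Wiberg bond orders stem from GFN2-xTB. The calculation yields N4-C6 with a bond order of 0.32 at the saddle point and C6-Br1 with a bond order of 0.56.

Now the electrons. The substrate has given up charge at the transition state, and the bromoethane has taken up charge at the transition state.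

That leaves the energy, and for it, the measure is gas-phase electronic energy, from the isolated molecules, unless noted. The origin of the energies and structures is OrbMol v2 (a neural network potential). For this displacement, the computed height is a barrier of 17.6 kcal/mol. The path was traced from one starting conformer. The potential was fitted to ωB97M-V/def2-TZVPD.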